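`Cl[C:5]1=[CH:7]CC[CH:8]=[CH:1]1.COC(=O)[CH:3]=[CH2:6]>>COC(=O)[C@H:3]1[C@@H:7]2CC[C@@H:8]([CH:1]=[C:5]2Cl)[CH2:6]1`

`Cl[C:5]1=[CH:7]CC[CH:8]=[CH:1]1.O=C[CH:3]=[CH2:6]>>O=C[C@H:3]1[C@@H:7]2CC[C@@H:8]([CH:1]=[C:5]2Cl)[CH2:6]1`

As drawn, from left to right, either reaction is a Diels-Alder reaction.

One group is all that separates the two drawings: the methoxycarbonyl member carries a methoxycarbonyl group on C3, and the formyl member carries a formyl group there. The diene is the same in both, a six-membered carbon ring with chlorine on C5. Its two double bonds, C7-C5 and C1-C8, are linked through C5-C1, and its end carbons, C7 and C8, are also joined through two methylene carbons. The partner is methyl acrylate in the methoxycarbonyl member and acrolein in the formyl member, each an alkene with the double bond C3-C6 and a methylene end at C6.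

Each reaction makes two bonds: C7-C3 forms at one end of the diene, and C8-C6 forms at the other. C3-C6 drops to a single bond, C7-C5 drops to a single bond, C1-C8 drops to a single bond, and C5-C1 rises to a double bond. No single bond breaks. The changed group sits directly on C3, a reacting atom that gains a bond.

Each product is bicyclic, with C7 and C8 as bridgeheads joined by three two-carbon bridges: the two methylene carbons, C5-C1 with chlorine on C5, and C3-C6 with the group on C3. The methoxycarbonyl member gives a methyl ester, and the formyl member gives an aldehyde.

No lower barrier is named where the two lie within 1.0 kcal/mol; the two barriers have the same kind of zero: the separated molecules; one set of geometries, from B3LYP-D3(BJ)/def2-SVP, serves both levels; the kind of energy and the medium stay the same throughout: electronic energy, in the gas phase.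

At B3LYP-D3(BJ)/def2-SVP one finds a barrier of 8.9 kcal/mol for the methoxycarbonyl member and of 10.0 kcal/mol for the formyl member; the gap is 1.1 kcal/mol, and the lower barrier is the methoxycarbonyl member's.

The methoxycarbonyl member's barrier stands at 14.2 kcal/mol and the formyl member's at 14.8 kcal/mol at B3LYP-D3(BJ)/def2-TZVP, a gap of 0.6 kcal/mol: too close to call.

Set against B3LYP-D3(BJ)/def2-SVP, B3LYP-D3(BJ)/def2-TZVP moves the methoxycarbonyl member's barrier by +5.3 kcal/mol and the formyl member's by +4.8 kcal/mol; the gap, the formyl member's barrier less the methoxycarbonyl member's, goes from +1.1 kcal/mol to +0.6 kcal/mol: a move of 0.5 kcal/mol.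

For the 3,505 pairs counted in this class, which 3,749 reactions make up, a barrier's move has a median size of 4.1 kcal/mol, a gap's move one of 0.3 kcal/mol, and eight of ten gaps move by no more than 0.7 kcal/mol; the order that is called at B3LYP-D3(BJ)/def2-SVP, in 2,051 pairs, stands at B3LYP-D3(BJ)/def2-TZVP in 1,809, is turned round in 2 and is too close to call in 240; this pair is one of those counted.

Turning to a further pair of the class, the gap at B3LYP-D3(BJ)/def2-TZVP is usually found within 0.7 kcal/mol of the gap at B3LYP-D3(BJ)/def2-SVP; the barriers themselves move at least twice as far: 4.1 kcal/mol in the median against 0.3 kcal/mol; these numbers are on the change of level alone, not on how true either level is.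

Here the gap moves by 0.5 kcal/mol, which is within the allowance of 0.7 kcal/mol; the methoxycarbonyl member has the lower barrier at B3LYP-D3(BJ)/def2-SVP; at B3LYP-D3(BJ)/def2-TZVP the two are too close to call.

How often such an estimate holds was counted on some computed cases of the class; for further cases it may hold less often.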